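A: Every bond stays in place across this step, and the azetidine, the furan with its nitro group and the imidazole with its propyl and methyl groups all come through intact: `O=[N+](c1c[cH:3][c:5]([C:2](=[O:4])[N:7]2[CH2:6]C([CH2:1]2)c2n(c(cn2)C)CCC)o1)[O-]`.

B: Which part turns?

A: What happens here is a turn about the bond from carbon to nitrogen of a tertiary amide.

B: What sits on each end of that bond?

A: C2 holds O4 and reaches the furan through C5, with C3 next along that ring and the nitro group on the far side of the ring oxygen. N7 belongs to the azetidine, flanked by C6 and C1, and the ring carbon across from N7 carries the imidazole through the carbon between its two nitrogens.

B: Where do the numbers come from?

A: The origin of energies and geometries is OrbMol v2, which is a neural network potential.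

B: What becomes of the two ring carbons beside N7, and are the two forms truly different?

A: C6 and C1 trade places: C6 is on the side of O4 at the start, C1 at the end. The drawing makes C6 and C1 equivalent: the two ends differ only in how the rest is folded.

B: How does the turn run?

A: The torsion O4-C2-N7-C6 goes from about -15° through 52° at the saddle to about 160°. At the saddle point the torsion O4-C2-N7-C1 comes to -50°; it is about -155° at the start and about 15° at the end. At the saddle point both groups on N7 lean toward O4, one on each face of the carbonyl plane.

B: Does N7 keep its shape along the way?

A: At the start the sum of the three bond angles at N7 is 353°, at the transition state about 320°, at the end 354°.

B: And the bond that carries the turn, with its carbonyl partner?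

A: C2-N7 is 1.42 Å in the transition state, against 1.35 Å at the start and 1.35 Å at the end. C2-O4 is 1.22 Å at the start, 1.21 Å in the transition structure and 1.22 Å at the end.

B: What stands behind those geometries?

A: OrbMol v2 stands in for ωB97M-V in def2-TZVPD.

B: Does the furan tip out of line with the carbonyl?

A: At the saddle point the tilt about C2-C5, counted from flat, comes to about 0°; it is about 5° at the start and about 5° at the end.

B: What about the energies?

A: Barriers count from the starting form, in gas-phase electronic energy. The turn needs a barrier of 16.7 kcal/mol. The path started from one starting conformer.

B: Where does the step finish?

A: The end lies at 0.2 kcal/mol against the start, which counts as level.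

B: Is there another route over?

A: Only one of the two ways over the top was computed.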